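How high is the barrier of `c1(ccc(cc1)Cn1nnc(c1)COc1c(cc(C[CH:2]=[CH2:5])cc1)OC)F.C1(CCCCC1)[C:6]#[N+:9][O-:4]>>C(c1ccc(OCc2nnn(c2)Cc2ccc(cc2)F)c(c1)OC)[C@H:2]1[O:4][N:9]=[C:6]([CH2:5]1)C1CCCCC1`, and how long are C5-C6 and C2-O4 at its transition state?

The forecaster thought that both new bonds should form in one transition state, but to different extents. The forecaster was shown the structures, the changing bonds, the method and the questions, and no number. The forecaster judged that the alkene would offer no strong polar push, with only a benzylic methylene group as its substituent.

For the two lengths, the forecaster reasoned that carbon-carbon overlap should be the stronger, so C5-C6 should run ahead of C2-O4. It reasoned too that the bent nitrile oxide would have a long reach, which would keep O4 farther away. The forecaster assumed that the substituent on C2 would slightly hinder approach at that end, which should lengthen C2-O4 further.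

For the barrier, the forecaster reasoned that nitrile oxides should be reactive and should add to simple alkenes with low electronic barriers. The forecaster expected the alkyl group on the nitrile oxide and the alkyl substituent on the alkene each to lower that barrier slightly. The forecaster argued that dispersion should add attraction in the gas phase, through contact between the cyclohexyl ring and the substrate. The forecaster judged that the triazole, fluorobenzyl and methoxy groups would not touch the reacting centre electronically, but that they could add to this attraction.

In kind, the step is a cycloaddition of a nitrile oxide to a terminal alkene. The coordinates and energies were taken from a neural network potential, OrbMol v2. The potential approximates ωB97M-V/def2-TZVPD. A small network taught on similar steps at the potential's target DFT level corrected both geometries and energies. The scale is gas-phase electronic energy, from the separate molecules. GFN2-xTB provided charges and Wiberg bond orders.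

The computation returns a barrier of 5.5 kcal/mol. The blind guess of 10.0 kcal/mol for the barrier proved 4.5 kcal/mol too high. For the step as a whole, the computed balance is an energy change of -55.9 kcal/mol between the separate, relaxed molecules of both sides. The path was traced from one initial conformer.

Now the structures. C5-C6 and C2-O4 form in this step and close a ring through C5, C6, N9, O4 and C2, and C5-C2 becomes single in the product, while C6-N9 drops from triple to double. The new bonds show C5-C6 of length 1.50 Å in the path's last minimum and C2-O4 measuring 1.45 Å in the path's last minimum.

The bonds present in the reactants appear in the optimised saddle point with a C5-C2 bond order of 1.70 at the saddle, a C6-N9 bond order of 2.12 and an N9-O4 bond order of 1.34. The new bond from the terminal alkene carbon to the nitrile oxide carbon shows a C5-C6 bond order of 0.26, with C5-C6 measuring 2.16 Å in the transition structure. The forecast of 2.22 Å for C5-C6 came out 0.06 Å too long. On the oxygen side, the computed structure has a C2-O4 bond order of 0.18, with C2-O4 of length 2.33 Å in the transition state. The guess of 2.40 Å for C2-O4 proved 0.07 Å too long.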